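How much does the barrier of this step depend on the level of theory?

Let us start from the bonds, with the step as drawn: `C/[N:4]=[C:5](\C(F)(F)F)[CH-:8][N+:9]#[C:2]C#N>>C[n:4]1[c:5](C(F)(F)F)[cH:8][n:9][c:2]1C#N`. The bond to be made is C2-N4, between the carbon that carries the cyano group and the nitrogen that carries the methyl group. No bond has to break outright, but some drawn bonds alter as well. C5-N4 is double on the left and drops to a single bond on the right. C8-C5 is single on the left and rises to a double bond on the right. C2-N9 is drawn triple on the left and double on the right. In the reactant, C8 bears a formal negative charge and N9 a formal positive one, and the product has no formal charges. The product is a five-membered ring, running N4, C5, C8, N9, C2, with the methyl group on N4, the trifluoromethyl group on C5 and the cyano group on C2.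

The step drawn here, read from left to right, is a ring closure of a C-imidoyl nitrile ylide to an imidazole.

The saddle point and the minima on both sides of it were optimised at B3LYP-D3(BJ)/def2-SVP, the geometry's own level. Each other level here is a single point on those structures. Your question now splits in two. What does another basis set with the same functional do to the barrier? And what does another functional with the same basis set do?

Here the level is B3LYP-D3(BJ)/def2-SVP in the gas phase, energies are told in electronic energy and a barrier is measured from the reactant at its lowest located minimum, save where something else is named.

Take the basis set to begin with: set against B3LYP-D3(BJ)/def2-SVP, B3LYP-D3(BJ)/6-31G(d)//B3LYP-D3(BJ)/def2-SVP moves the barrier, counted from the reactant at its lowest located minimum, by 0.2 kcal/mol: the two values count as about the same; both barriers are in electronic energy in the gas phase. Now the other functional: set against B3LYP-D3(BJ)/def2-SVP, PBE0-D3(BJ)/def2-SVP//B3LYP-D3(BJ)/def2-SVP moves the barrier, counted from the reactant at its lowest located minimum, by 0.1 kcal/mol: the two values count as about the same; both barriers are in electronic energy in the gas phase.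

Those are the shifts, and you will want the barriers themselves. How high is the climb to the saddle point at each level? In the calculation, one set of structures, the saddle point and the minima on both sides as optimised at B3LYP-D3(BJ)/def2-SVP, gives a barrier in electronic energy above the reactant at its lowest located minimum in the gas phase of 1.3 kcal/mol at B3LYP-D3(BJ)/def2-SVP, 1.1 kcal/mol at B3LYP-D3(BJ)/6-31G(d) and 1.4 kcal/mol at PBE0-D3(BJ)/def2-SVP.

Now the whole step, from the open chain of the reactant to the finished ring. The geometry's own level has a -64.9 kcal/mol reaction energy between the reactant and the product, each at its lowest located minimum, in electronic energy at B3LYP-D3(BJ)/def2-SVP in the gas phase. With the other basis set comes a -64.7 kcal/mol reaction energy between the reactant and the product, each at its lowest located minimum, in electronic energy at B3LYP-D3(BJ)/6-31G(d)//B3LYP-D3(BJ)/def2-SVP in the gas phase. With the other functional comes a -72.3 kcal/mol reaction energy between the reactant and the product, each at its lowest located minimum, in electronic energy at PBE0-D3(BJ)/def2-SVP//B3LYP-D3(BJ)/def2-SVP in the gas phase.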